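The cyclopentyl member: `O=[C:8]1[CH2:9][CH:2]=[CH:6][C@H:1](C2CCCC2)[O:5]1>>O=[C:8]=[O:5].C1CCC(/[CH:1]=[CH:6]/[CH:2]=[CH2:9])C1`

The methoxymethyl member: `COC[C@H:1]1[CH:6]=[CH:2][CH2:9][C:8](=O)[O:5]1>>COC/[CH:1]=[CH:6]/[CH:2]=[CH2:9].O=[C:8]=[O:5]`

Taken from left to right as drawn, each of the two reactions is a retro-hetero-Diels-Alder loss of carbon dioxide from a 3,6-dihydro-2-pyranone to a diene.

What stays the same in both the cyclopentyl member and the methoxymethyl member is the core of the left-hand side: a ring of six atoms, one of them oxygen, with a carbonyl group on the carbon next to that oxygen. Read round the ring, its atoms are C1, O5, C8, C9, C2 and C6, and its one carbon-carbon double bond is C2-C6. On the right-hand side the ring is gone, and each reaction gives two molecules. One is carbon dioxide, built from C8, O5 and the carbonyl oxygen. The other is an open chain of four carbons, C1, C6, C2 and C9, with two double bonds. Two bonds of the ring break: C9-C8 and C1-O5. O5-C8 rises to a double bond. C6-C1 rises to a double bond, and so does C9-C2. C2-C6 drops to a single bond. The one group that differs is the substituent on C1: a cyclopentyl ring in the cyclopentyl member, a methoxymethyl chain in the methoxymethyl member. On the left-hand side it sits directly on C1, an atom of the breaking C1-O5 bond. On the right-hand side it sits on the same atom, one end of the diene, and C9 is the bare methylene end at the other. In the methoxymethyl chain, one carbon separates the oxygen from C1.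

The level B3LYP-D3(BJ)/def2-SVP and the gas phase are common to the four reaction energies; both reaction energies are defined alike: the difference between the separate, relaxed molecules of the two sides, with the left-hand side subtracted; the structures of reactants and products were optimised once, at B3LYP-D3(BJ)/def2-SVP, and their harmonic frequencies come from that level too; which member has the lower, that is the more negative, reaction energy is said only for differences above 1.0 kcal/mol; the conditions behind a free energy are an ideal gas at 1 atm for each molecule, and 298.15 K; one molecule ends as two in both reactions: translation and rotation are gained at the cost of vibration, a gain of entropy that the free energy counts and the electronic energy does not.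

The reaction energies in electronic energy are 3.7 kcal/mol (the cyclopentyl member) and 3.9 kcal/mol (the methoxymethyl member), 0.2 kcal/mol from each other: no lower member is named.

The cyclopentyl member's reaction energy in free energy amounts to -12.7 kcal/mol, the methoxymethyl member's to -11.5 kcal/mol: the cyclopentyl member is lower in reaction energy by 1.2 kcal/mol.

On paper, the methoxymethyl member's reaction forwards and the cyclopentyl member's backwards add up to an exchange, whose energy is the methoxymethyl member's reaction energy less the cyclopentyl member's.

As the kind of energy changes, the cyclopentyl member's reaction energy shifts by -16.4 kcal/mol, the methoxymethyl member's by -15.4 kcal/mol: the difference goes from +0.2 kcal/mol to +1.2 kcal/mol, a change of 1.0 kcal/mol.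

For 300 counted pairs from 247 reactions of the class, a reaction energy shifts by 14.4 kcal/mol in the median, a difference by 0.5 kcal/mol (sizes only); eight in ten differences change by 1.2 kcal/mol at most; of 215 pairs with a lower member in electronic energy, that member is still the lower in free energy in 176, the other one in 1, and the call is too close in 38; the pairs counted for the class include this pair.

In the case of one more pair from this class, take the difference as it stands in electronic energy and use that value in free energy: eight pairs out of ten stay within 1.2 kcal/mol; the lower member stays the lower in 176 of 215 pairs that can be ranked; one reaction energy alone shifts by 14.4 kcal/mol in the median, at least double the 0.5 kcal/mol of a difference; agreement between the two settings is counted; the accuracy of the harmonic treatment is a separate matter.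

The rule, applied to this pair, misses by 1.0 kcal/mol, within the 1.2 kcal/mol allowed; and a ranking is possible in free energy (the cyclopentyl member lower) but not in electronic energy.

How often such an estimate holds was counted on some computed cases of the class; for further cases it may hold less often.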